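Question: for the cycloaddition `COC(=O)[C:7](C#N)=[N+:6]=[N-:4].CCO[C:1]#[CH:8]>>CCO[C:1]1=[CH:8][N:4]=[N:6][C@:7]1(C#N)C(=O)OC`, how high is the barrier, and from which starting point and with which method is it counted?

Start from the drawn structures. In `COC(=O)[C:7](C#N)=[N+:6]=[N-:4]` the carbon C7 bears a cyano group and a methyl ester group and is joined to N6, which carries the terminal N4. In `CCO[C:1]#[CH:8]` the alkyne carbon C1 bears the ethoxy group, and C8 bears a hydrogen. C7-C1 forms and N4-C8 forms, so a ring closes and C7 becomes a quaternary carbon in `CCOC1=CN=N[C@]1(C#N)C(=O)OC`. The reacting atoms at the saddle point make a ring of five atoms.

The forecaster reasoned that the cyano and ester groups pull electron density out of the diazo unit, while it thought that the ethoxy group pushes density into the alkyne. It reasoned that this pairing should bring the barrier below that of two partners without such groups. The forecaster argued that making C7 pyramidal would cost some energy. For the reaction energy, the forecaster reasoned that two pi bonds would be traded for two sigma bonds and a ring, and it expected a large release of energy even without a special stabilisation of the ring.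

One convention comes before the energies: unless something else is named, an energy here is an electronic energy at ωB97M-V/def2-TZVP on geometries from B3LYP-D3(BJ)/def2-SVP in the gas phase, and a barrier is counted from the separated molecules. For the climb to the saddle point the calculation gives a barrier in electronic energy above the separated molecules at ωB97M-V/def2-TZVP//B3LYP-D3(BJ)/def2-SVP in the gas phase that comes to 20.9 kcal/mol. On this height, the blind forecast of 13.0 kcal/mol for the barrier in electronic energy above the separated molecules at ωB97M-V/def2-TZVP//B3LYP-D3(BJ)/def2-SVP in the gas phase was 7.9 kcal/mol too low. Across the whole step the computed result is a reaction energy in electronic energy between the separate, relaxed molecules of the two sides at ωB97M-V/def2-TZVP//B3LYP-D3(BJ)/def2-SVP in the gas phase that comes to -51.6 kcal/mol. The blind forecast of -42.0 kcal/mol for the reaction energy in electronic energy between the separate, relaxed molecules of the two sides at ωB97M-V/def2-TZVP//B3LYP-D3(BJ)/def2-SVP in the gas phase was 9.6 kcal/mol too high.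

Next, the starting point of the count. The two partners form a complex, and from that zero the same saddle point has a barrier in electronic energy above the complex of the two partners at ωB97M-V/def2-TZVP//B3LYP-D3(BJ)/def2-SVP in the gas phase that comes to 27.2 kcal/mol. With the method of the geometries, counted from the complex of the two partners the barrier in electronic energy at B3LYP-D3(BJ)/def2-SVP in the gas phase is 8.4 kcal/mol higher than counted from the separated molecules. One caution: in a basis of this size each partner borrows the other's basis functions once the two are close, which lowers the complex and the transition state by a few kcal/mol against the separated molecules (basis-set superposition).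

Then the method, on unchanged geometries: keeping the structures of the saddle point and of the minima on both sides as B3LYP-D3(BJ)/def2-SVP gave them, the barrier in electronic energy above the separated molecules in the gas phase is 15.5 kcal/mol at B3LYP-D3(BJ)/def2-SVP, 13.5 kcal/mol at B3LYP-D3(BJ)/6-31G(d), 21.8 kcal/mol at ωB97X-D/6-311+G(d,p), 20.1 kcal/mol at ωB97X-D/def2-SVP and 20.9 kcal/mol at ωB97M-V/def2-TZVP. Against the geometry's own method, going from B3LYP-D3(BJ)/def2-SVP to B3LYP-D3(BJ)/6-31G(d)//B3LYP-D3(BJ)/def2-SVP, in electronic energy in the gas phase, lowers the barrier, counted from the separated molecules, by 2.0 kcal/mol. With the other functional, going from B3LYP-D3(BJ)/def2-SVP to ωB97X-D/def2-SVP//B3LYP-D3(BJ)/def2-SVP, in electronic energy in the gas phase, raises the barrier, counted from the separated molecules, by 4.5 kcal/mol, and going from B3LYP-D3(BJ)/def2-SVP to ωB97X-D/6-311+G(d,p)//B3LYP-D3(BJ)/def2-SVP, in electronic energy in the gas phase, raises the barrier, counted from the separated molecules, by 6.3 kcal/mol.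

Finally the medium. For toluene, going from the gas phase to a conductor-like polarizable continuum model of toluene at B3LYP-D3(BJ)/def2-SVP, in electronic energy, raises the barrier, counted from the separated molecules, by 1.8 kcal/mol. For acetonitrile, going from the gas phase to a conductor-like polarizable continuum model of acetonitrile at B3LYP-D3(BJ)/def2-SVP, in electronic energy, raises the barrier, counted from the separated molecules, by 3.2 kcal/mol, and going from the gas phase to the SMD (solvation model based on density) continuum model of acetonitrile at B3LYP-D3(BJ)/def2-SVP, in electronic energy, raises the barrier, counted from the separated molecules, by 2.2 kcal/mol.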